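The forecaster in this case could see the structures, the bonds that change, the level of theory, the medium and what was asked. What it could not see was any number from the calculation. The reaction as drawn is `CC(=O)OC[C:7]1=[CH:4][N:8](C)[C:10](=[O:6])[C:1]1=[O:9]>>CC(=O)OC[C:7](/[CH:4]=[N:8]/C)=[C:1]=[O:9].[C-:10]#[O+:6]`. The step drawn here, read from left to right, is a loss of carbon monoxide from a pyrrole-2,3-dione to an imidoylketene.

The reactant holds a five-membered ring of C7, C4, N8, C10 and C1. C10 bears O6 and C1 bears O9, so the ring carries two neighbouring carbonyl groups. N8 bears a methyl group, and C7 bears the side chain with the ester group. Two bonds break, N8-C10 and C10-C1, and C10 departs with O6 as carbon monoxide. N8-C4 rises to a double bond, C1-C7 rises to a double bond, C10-O6 rises to a triple bond, and C7-C4 drops to a single bond. What remains is an open chain with an imine at N8 and a ketene at C1.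

The questions left to the forecaster were how far each breaking bond would stretch, how high the barrier would be and where the transition state would lie. The forecaster reasoned that C10-C1 would be weak, joining two carbonyl carbons. It reasoned that N8-C10 would resist, being an amide bond reinforced by donation from the nitrogen lone pair. The forecaster expected C10-C1 to be stretched further than N8-C10 at the transition state. The forecaster judged the step costly in electronic energy since ring conjugation would be lost. It expected a central transition state, roughly midway along the path.

The calculation locates a saddle point with a single imaginary frequency of 187i cm-1. The path runs in one stage. In that mode, N8-C10 makes up 41% of the stretching of the two breaking bonds in the imaginary mode, and C10-C1 makes up 59% of the stretching of the two breaking bonds in the imaginary mode.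

How far has each breaking bond stretched? The path opens with N8-C10 measuring 1.40 Å at the reactant end of the path, and the optimised saddle point has N8-C10 measuring 2.15 Å at the transition state. The forecast of 1.75 Å for N8-C10 came out 0.40 Å too short. The bond between the two carbonyl carbons begins with C10-C1 measuring 1.57 Å at the reactant end of the path, and the computed saddle point has C10-C1 measuring 2.27 Å at the transition state. The forecast of 2.15 Å for C10-C1 came out 0.12 Å too short, which counts as a hit.

How high is the step? For the energies that come next, unless the sentence names something else, read every energy as electronic energy at ωB97M-V/def2-TZVP on geometries from B3LYP-D3(BJ)/def2-SVP in the gas phase and every barrier as measured from the minimum at the reactant end of the path. The calculation gives a 42.6 kcal/mol barrier above the minimum at the reactant end of the path, in electronic energy at ωB97M-V/def2-TZVP//B3LYP-D3(BJ)/def2-SVP in the gas phase. The blind forecast of 38.0 kcal/mol for the barrier in electronic energy above the minimum at the reactant end of the path at ωB97M-V/def2-TZVP//B3LYP-D3(BJ)/def2-SVP in the gas phase came out 4.6 kcal/mol too low. The same path carries a reaction energy of 28.1 kcal/mol between the minima at the two ends of the path, in electronic energy at ωB97M-V/def2-TZVP//B3LYP-D3(BJ)/def2-SVP in the gas phase.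

There remains the look of the transition state. By bond order is meant the Wiberg bond order in the IAO basis, by charge the IAO charge, at B3LYP-D3(BJ)/def2-SVP. For the two breaking bonds, the bond order of N8-C10 at the transition state, 0.28, and that of C10-C1, 0.24, are about the same. Among the bonds of the remaining chain, the saddle point has an N8-C4 bond order of 1.76 at the transition state, a C1-C7 bond order of 1.47 and a C7-C4 bond order of 1.14. The departing unit has a C10-O6 bond order of 2.36. The computed charges on the two carbons of the breaking C10-C1 bond complete the description. C10 carries 0.38 e on C10 at the reactant end of the path and then 0.19 e on C10 at the transition state. C1 carries 0.30 e on C1 at the reactant end of the path and then 0.44 e on C1 at the transition state. In terms of progress, N8-C10 has made 77% of its change in bond order, and C10-C1 has made 72% of its change in bond order. On average the two breaking bonds stand at 74% of their change in bond order. The blind forecast that the transition state would be central does not hold: this is a late transition state.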